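In `[CH2:7]=[NH+:8][CH2-:9].CC[C:4]#[CH:2]>>CC[C:4]1=[CH:2][CH2:7][NH:8][CH2:9]1`, two bonds have to be made, C7-C2 and C9-C4, and none has to be broken outright. C7-N8 drops to a single bond, and C2-C4 drops to a double bond. C7 and C9 are the two methylene ends flanking N8, C2 is the terminal alkyne carbon, and C4 is the alkyne carbon that carries the ethyl group. The drawn reactant has a formal positive charge on N8 and a formal negative charge on C9; the drawn product has neither charge. Its new ring has five atoms: C4, C2, C7, N8 and C9. As drawn, from left to right, this step is a 1,3-dipolar cycloaddition of an azomethine ylide to an alkyne.

How high is the saddle point of this step? Does one number answer that, or does the answer move with the kind of energy quoted? Which way does each correction go, and how far? Unless the sentence names something else, read every energy as electronic energy at ωB97M-V/def2-TZVP on geometries from B3LYP-D3(BJ)/def2-SVP in the gas phase and every barrier as measured from the separated molecules.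

The bare electronic energy is the starting point, and here the saddle point has a barrier of 2.3 kcal/mol at ωB97M-V/def2-TZVP//B3LYP-D3(BJ)/def2-SVP in the gas phase, in electronic energy, above the separated molecules. Zero-point energy is the next term, and with it the step has a barrier of 3.8 kcal/mol at ωB97M-V/def2-TZVP//B3LYP-D3(BJ)/def2-SVP in the gas phase, in electronic energy with zero-point energy, above the separated molecules. Going from electronic energy to electronic energy with zero-point energy at B3LYP-D3(BJ)/def2-SVP in the gas phase raises the barrier, counted from the separated molecules, by 1.5 kcal/mol.

Enthalpy is the next kind of energy. The enthalpy of activation is the difference in enthalpy between the transition state and the separated molecules. This step shows a barrier of 3.1 kcal/mol at ωB97M-V/def2-TZVP//B3LYP-D3(BJ)/def2-SVP in the gas phase, in enthalpy, above the separated molecules. Going from electronic energy to enthalpy at B3LYP-D3(BJ)/def2-SVP in the gas phase moves the barrier, counted from the separated molecules, by 0.8 kcal/mol: the two values count as about the same.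

What happens on the passage to free energy? The harmonic treatment gives a barrier of 15.0 kcal/mol at ωB97M-V/def2-TZVP//B3LYP-D3(BJ)/def2-SVP in the gas phase, in free energy (harmonic, 1 atm), above the separated molecules. Going from electronic energy to free energy (harmonic, 1 atm) at B3LYP-D3(BJ)/def2-SVP in the gas phase raises the barrier, counted from the separated molecules, by 12.7 kcal/mol. How much does the treatment of the low modes matter? The calculation arrives at a barrier of 15.3 kcal/mol at ωB97M-V/def2-TZVP//B3LYP-D3(BJ)/def2-SVP in the gas phase, in free energy (low modes after Grimme, 1 atm), above the separated molecules, and going from electronic energy to free energy (low modes after Grimme, 1 atm) at B3LYP-D3(BJ)/def2-SVP in the gas phase raises the barrier, counted from the separated molecules, by 13.0 kcal/mol.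

The standard state is the remaining choice. With harmonic modes the saddle point has a barrier of 13.1 kcal/mol at ωB97M-V/def2-TZVP//B3LYP-D3(BJ)/def2-SVP in the gas phase, in free energy (harmonic, 1 M), above the separated molecules, and going from electronic energy to free energy (harmonic, 1 M) at B3LYP-D3(BJ)/def2-SVP in the gas phase raises the barrier, counted from the separated molecules, by 10.8 kcal/mol. With the low modes after Grimme it comes to a barrier of 13.4 kcal/mol at ωB97M-V/def2-TZVP//B3LYP-D3(BJ)/def2-SVP in the gas phase, in free energy (low modes after Grimme, 1 M), above the separated molecules, and going from electronic energy to free energy (low modes after Grimme, 1 M) at B3LYP-D3(BJ)/def2-SVP in the gas phase raises the barrier, counted from the separated molecules, by 11.1 kcal/mol.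

Where does the step lead? The step has a -79.1 kcal/mol reaction energy at B3LYP-D3(BJ)/def2-SVP in the gas phase, in electronic energy, between the minima at the two ends of the path. It ends with a -84.0 kcal/mol reaction energy at ωB97M-V/def2-TZVP//B3LYP-D3(BJ)/def2-SVP in the gas phase, in electronic energy, between the minima at the two ends of the path.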